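Given that in `N[O:3][C:1](=O)C[C:8](=O)[CH:9]=O>>O=[C:1]1C[C:8]1=O.N[O:3][CH:9]=O` C1-C8 forms, C9-O3 forms, C8-C9 breaks and C1-O3 breaks, how far is the barrier of this step corrected, and what margin is to be kept on a further step of its class?

A class here gathers steps in which the same bonds change; in this step a carbon-carbon bond forms, a carbon-oxygen bond forms, a carbon-carbon bond breaks and a carbon-oxygen bond breaks; its fellow members are steps that start from one molecule, from two public data sets, recomputed here. The class takes in which changing bonds share an atom and leaves out all else in a structure; in size the members go up to 10 non-hydrogen atoms.

The reactant `N[O:3][C:1](=O)C[C:8](=O)[CH:9]=O` is one open chain of four carbon atoms in a row: C1, a methylene carbon, C8 and C9. Each of C1, C8 and C9 carries a doubly bonded oxygen. Beside its carbonyl oxygen and the methylene carbon, C1 bears O3, and O3 in turn bears an amino group. C8 is a ketone carbon, bonded to the methylene carbon on one side and to C9 on the other. C9 is the carbon of a formyl group and bears the only hydrogen among the reacting atoms. The reactant has no ring and no formal charge. At the saddle point the reacting atoms C1, C8, C9 and O3 form a ring of four atoms. One molecule gives two. The new bond C1-C8 closes a ring of three carbon atoms in the product `O=[C:1]1C[C:8]1=O`, where C1 now bears C8 in place of O3, and C8 bears C1 in place of C9. The new bond C9-O3 makes the other product `N[O:3][CH:9]=O`, where the formyl group of C9 now stands on O3, the oxygen that bears the amino group.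

Both barriers count from the minimum at the reactant end of the path, at B3LYP-D3(BJ)/def2-SVP, with geometries and harmonic frequencies of that level, as an ideal gas at 298.15 K and 1 atm; in this class one molecule passes through the saddle point. To reach a free energy of activation the electronic barrier is corrected for zero-point energy, for thermal enthalpy and, through minus the temperature times its change, for entropy. This step's barrier: 90.7 kcal/mol in electronic energy, 88.3 kcal/mol in free energy; the correction is -2.4 kcal/mol. Over 92 counted steps of the class: a median correction of -4.9 kcal/mol, -6.5 kcal/mol to -2.4 kcal/mol for four in five; this step's correction lies at the upper end of that range. An estimate for a further step of the class: its electronic barrier with 4.9 kcal/mol taken off, give or take 2.5 kcal/mol; at least four counted steps in five bear that out. Tried on this step: 90.7 kcal/mol with 4.9 kcal/mol taken off comes to 85.8 kcal/mol; the calculation gives 88.3 kcal/mol: 2.5 kcal/mol off, inside the margin.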